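`N#Cc1cccc([N:7]2[CH2:6][C:3]2(C#N)C#N)c1`

In both reactions the core is the same. Each reactant holds a three-membered ring. Its atoms are N7, C6 and C3, and C3 carries two cyano groups. In both, C3-C6 breaks and the ring opens, N7 stays bonded to C3 and C6, and N7-C6 gains double-bond character. The drawn product has a positive formal charge on N7 and a negative one on C3.

What differs is one group on N7: the 3-cyanophenyl member, `N#Cc1cccc([N:7]2[CH2:6][C:3]2(C#N)C#N)c1`, against the 4-methoxyphenyl member, `COc1ccc([N:7]2[CH2:6][C:3]2(C#N)C#N)cc1`. Before anything is claimed for that group, its place has to be pinned down. It stands directly on N7, one end of N7-C6, and one atom away from both ends of C3-C6.

Three things have to be known. Does the swap change the barrier at all? What do the reacting atoms look like at the saddle point in each member? Where does each step end?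

The barrier comes before any talk of structure. Unless something else is named, an energy here is an electronic energy at ωB97M-V/def2-TZVP on geometries from B3LYP-D3(BJ)/def2-SVP in the gas phase, and a barrier is counted from the reactant at its lowest located minimum. For the swap of the group, the calculation finds that from the 3-cyanophenyl member to the 4-methoxyphenyl member the barrier in electronic energy above the reactant at its lowest located minimum at ωB97M-V/def2-TZVP//B3LYP-D3(BJ)/def2-SVP in the gas phase goes down by 1.7 kcal/mol, from 33.4 kcal/mol to 31.7 kcal/mol.

A pair of barriers leaves the atoms themselves unexamined. For what comes next, the charges are IAO charges and the bond orders are of Wiberg's kind, in the IAO basis, at B3LYP-D3(BJ)/def2-SVP. Where on the path does the saddle point stand in each member? The transition state is central in both members.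

The bond to test is C3-C6, the one that breaks, along with the charges at its two ends. How long is it at the transition state in each member, and what charge do C3 and C6 carry? The two members are about the same in the C3-C6 distance, the charge on C3 and the charge on C6, all at the transition state.

That leaves the end of the step, the open form with its separated formal charges, and its energy relative to the ring. In the calculation, the reaction energy in electronic energy between the separate, relaxed molecules of the two sides at ωB97M-V/def2-TZVP//B3LYP-D3(BJ)/def2-SVP in the gas phase for the 3-cyanophenyl member, 8.4 kcal/mol, is higher than that for the 4-methoxyphenyl member, 5.1 kcal/mol.

One question remains: how far does the effect of the group on the barrier rest on the method chosen for the energies? With the method of the geometries, the barrier in electronic energy above the reactant at its lowest located minimum at B3LYP-D3(BJ)/def2-SVP in the gas phase for the 3-cyanophenyl member, 25.2 kcal/mol, is higher than that for the 4-methoxyphenyl member, 23.8 kcal/mol.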